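Which bonds have to be made and broken in `Cl[C:1]#[N+:4][O-:7].c1coc([C:3]#[N:9])n1>>Cl[c:1]1[n:4][o:7][c:3](-c2ncco2)[n:9]1`? As drawn, from left to right, this step is a 1,3-dipolar cycloaddition of a nitrile oxide to a nitrile. Two bonds form, C1-N9 and O7-C3, and no bond in the drawing disappears altogether. C1-N4 and N9-C3 are each drawn triple on the left and stand as ring bonds on the right. The N4-O7 link is drawn single on both sides.

What are the two molecules? The nitrile oxide, `[O-:7][N+:4]#[C:1]Cl`, is a chain of four heavy atoms: chlorine on C1, C1 joined to N4 by the triple bond, and N4 joined to O7. N4 carries the formal positive charge and O7 the formal negative charge. And what sits at C1 beyond the reacting atoms? Chlorine, and nothing else.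

The nitrile, `[N:9]#[C:3]c1ncco1`, carries its cyano group on a five-membered oxazole ring. The ring carbon that bears the group stands between the ring oxygen and the ring nitrogen. C3 is the cyano carbon, bonded to that ring carbon, and N9 is the terminal atom, with nothing beyond it.

Which ends meet? C1 meets N9, and O7 meets C3. At the saddle point, C1, N4, O7, C3 and N9 form a ring of five atoms.

And what is new in the product, `Cl[c:1]1[n:4][o:7][c:3](-c2ncco2)[n:9]1`? It holds a new five-membered ring, an oxadiazole, joined directly to the oxazole ring. C1 now bears chlorine, N4 and N9, and C3 bears O7, N9 and the oxazole ring.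

The geometries come from B3LYP-D3(BJ)/def2-SVP; the barriers, electronic energies in the gas phase, count from the separated molecules. 7.5 kcal/mol at B3LYP-D3(BJ)/def2-SVP, 9.4 kcal/mol at B3LYP-D3(BJ)/def2-TZVP: this step's barrier moves by +1.9 kcal/mol between the two. The 63 steps of its class computed alike show +2.6 kcal/mol in the median for that change, eight of ten between +1.9 kcal/mol and +3.4 kcal/mol: this step lies at the lower edge of that span. Add the class's median to a barrier at B3LYP-D3(BJ)/def2-SVP: in eight of ten or more of these steps the sum lay within 0.8 kcal/mol of the barrier at B3LYP-D3(BJ)/def2-TZVP; on a next step of the class allow for as much. For this step too the sum came within the allowance: 10.1 kcal/mol, 0.7 kcal/mol from its barrier at B3LYP-D3(BJ)/def2-TZVP; without the median added the miss is 1.9 kcal/mol; this step is one of the 63 steps counted.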